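Which bonds have to be made and broken in `C[S@@:5]([CH2:9][CH:2]=[CH2:8])=[N:1]C=O>>C[S:5][N:1](C=O)[CH2:8][CH:2]=[CH2:9]`, and what sits at the reacting atoms? As drawn, from left to right, this step is a [2,3] rearrangement of an allyl sulfilimine to an N-allyl sulfenamide. C8-N1 has to be made and C9-S5 has to be broken. In the reactant, S5 is a stereocentre bearing a methyl group, the methylene carbon C9 of the allyl group, and a double bond to N1; N1 also bears a formyl group. C9 is joined to C2, and C2 carries a double bond to the terminal methylene carbon C8. In the step, C8-C2 drops to a single bond and C2-C9 rises to a double bond. The product is a sulfenamide: N1 now bears S5, the formyl group and C8, the sulfur-nitrogen bond is single, S5 bears the methyl group and N1, and C9 is the terminal methylene carbon of a new allyl group on nitrogen. The geometries come from B3LYP-D3(BJ)/def2-SVP; the barriers, electronic energies in the gas phase, count from the reactant at its lowest located minimum. +2.9 kcal/mol: by so much this step's barrier moves from B3LYP-D3(BJ)/def2-SVP, 16.0 kcal/mol, to B3LYP-D3(BJ)/def2-TZVP, 18.9 kcal/mol. Computed alike, 70 steps of its class show a median move of +3.6 kcal/mol; eight of ten are found in the span from +2.7 kcal/mol to +4.5 kcal/mol: this step lies inside that span. The B3LYP-D3(BJ)/def2-TZVP barrier of a next step computed alike is estimated from its B3LYP-D3(BJ)/def2-SVP barrier by adding the class's median, and 0.9 kcal/mol is the allowance: no fewer than eight of ten counted steps lay within the allowance. By themselves this step's two barriers differ by 2.9 kcal/mol; the median puts the sum at 19.6 kcal/mol, a distance of 0.7 kcal/mol: within the allowance. The 70 steps counted include this step.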